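`C[C@H:9]1[CH:7]=[C:8](C2CCCC2)[CH2:2][C:1](=O)[O:5]1`

A methyl group and one hydrogen sit on C9, one hydrogen sits on C7, and a cyclopentyl group sits on C8 in the reaction `C[C@H:9]1[CH:7]=[C:8](C2CCCC2)[CH2:2][C:1](=O)[O:5]1>>C/[CH:9]=[CH:7]/[C:8](C1CCCC1)=[CH2:2].O=[C:1]=[O:5]`. The step drawn here, read from left to right, is a retro-hetero-Diels-Alder loss of carbon dioxide from a 3,6-dihydro-2-pyranone to a diene. The reactant `C[C@H:9]1[CH:7]=[C:8](C2CCCC2)[CH2:2][C:1](=O)[O:5]1` contains a six-membered ring of five carbons and one oxygen. Going round that ring from O5, the atoms are C1, C2, C8, C7 and C9, and C9 is bonded back to O5. C1 is the carbonyl carbon of a cyclic ester: it carries a doubly bonded oxygen outside the ring and is singly bonded to O5 and to C2. C2 is a methylene group between the carbonyl carbon C1 and the alkene carbon C8. C7 and C8 share the one carbon-carbon double bond of the ring. C8 carries no hydrogen: its three neighbours are C7, C2 and the cyclopentyl group. C9 is the stereocentre of the reactant, with O5, C7, the methyl group and a hydrogen around it.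

Six bonds change in this step. Two of them break: C2-C1 breaks, and C9-O5 breaks. Each of these joins an atom of the ester unit to the carbon chain, so the ester unit is cut out of the ring at both of its ends. C1 and O5 leave with the carbonyl oxygen as carbon dioxide `O=[C:1]=[O:5]`. O5-C1 rises to a double bond, and C1 then carries two double bonds to oxygen. The four carbons C2, C8, C7 and C9 stay joined as a chain and make up the diene `[CH2:2]=[C:8](/[CH:7]=[CH:9]/C)C1CCCC1`. Along that chain, C2-C8 rises to a double bond, C7-C9 rises to a double bond, and C8-C7 drops to a single bond. No atoms that are unbonded in the reactant become bonded: all changes beyond the two breaks are changes of order along existing bonds. In the diene, C2 is the methylene end and C9 is the end that bears the methyl group, while the cyclopentyl group stands on the inner carbon C8. C9 is a stereocentre no longer, and the C7-C9 double bond is drawn as the E isomer. The cyclopentyl group and the methyl group pass into the diene unchanged, and one molecule gives two.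

A bond's progress is the share made of its change in Wiberg bond order from end to end of the path; the energies, electronic, in the gas phase, at B3LYP-D3(BJ)/def2-SVP, count from the minimum at the reactant end of the path. This step's barrier is 32.5 kcal/mol and its reaction energy +0.4 kcal/mol. The saddle point in numbers: C2-C1 1.71 Å (bond order 0.68) and C9-O5 2.24 Å (bond order 0.24). 51%: so far, on the mean, the two breaking bonds have come at the saddle point; over 409 steps of the class, computed alike, the median is 53%, and the middle eight tenths run from 50% to 56%: this step lies at the lower edge of that span, within a point of its end. Up to a reaction energy of -0.4 kcal/mol, their median, these steps make up the half with the lower reaction energies, with saddle points at a median of 53%; the other half at 54%: within a point of each other: in this class the two halves do not part; this step is of the half with the higher reaction energies. Three classes computed alike, in the order of their median reaction energies, each with that median and with the median of how far the bonds have come at its saddle points: 205 steps of the kind a 1,3-dipolar cycloaddition of a nitrile sulfide to an alkyne: -75.4 kcal/mol, 18%; 209 steps of the kind a four-electron ring opening of a 2H-oxete: -27.6 kcal/mol, 48%; this step's own class, 409 steps: -0.4 kcal/mol, 53%. Over the steps of this step's class the bond in C2-C1's place is the further along at the saddle point in 0 of every 100, the one in C9-O5's place in 100; in 0 the two are level or no call can be made; in this step C9-O5 is the further along. On a next step of this step's class allow for 3 points to either side of the class's median: eight of ten or more of its steps lie within that.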